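What sits at the reacting atoms? Read the step group by group: `[N-:7]=[N+:4]=[O:1].Fc1cc(F)cc(C[C:9]#[CH:3])c1>>Fc1cc(F)cc(C[c:9]2[o:1][n:4][n:7][cH:3]2)c1`.

The step drawn here, read from left to right, is a 1,3-dipolar cycloaddition of nitrous oxide to an alkyne.

Start with the three-atom molecule. It is a chain O1, N4, N7, with the formal plus charge on the central atom N4 and the formal minus charge on the end atom N7. Now the alkyne. Its triple bond joins C3 and C9. Which group sits on each end? C3 carries one hydrogen. C9 carries a methylene group, and that methylene links it to a benzene ring with two fluorine atoms, each meta to the methylene. Which bonds must form? You need two: O1-C9 and N7-C3. In the same step, O1-N4 drops to a single bond and C9-C3 drops from a triple to a double bond. What is new in the product? A ring of O1, N4, N7, C3 and C9, with no formal charges left; C9 now bears O1 and the methylene, and C3 bears N7 and its hydrogen.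

Both barriers start from the separated molecules; B3LYP-D3(BJ)/def2-SVP, gas phase, is the level of geometries, harmonic frequencies and energies alike; in this class two molecules meet at the saddle point. The energy that vibrations keep at absolute zero, the zero-point energy, differs between starting point and saddle point: that difference is added to the electronic barrier. This step shows 22.7 kcal/mol as electronic barrier and 23.3 kcal/mol with zero-point energy, hence a correction of +0.6 kcal/mol. Four in five of 119 counted steps of the class show a correction from +0.5 kcal/mol to +0.7 kcal/mol, median +0.6 kcal/mol; this step's correction lies inside that range. With 0.6 kcal/mol added, the electronic barrier met the barrier with zero-point energy within 0.1 kcal/mol in at least four of five counted steps; the same serves for a further step of the class. Applied here the rule yields 23.3 kcal/mol, the calculation 23.3 kcal/mol; that leaves 0.0 kcal/mol, which is inside the margin.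

How often such an estimate holds was counted on some computed cases of the class; for further cases it may hold less often.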